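Study notes on one step: `FC(F)(F)[C:6]([CH:5]=[CH2:1])=[O:7].CCS[CH:4]=[CH2:2]>>CCS[C@H:4]1[O:7][C:6](C(F)(F)F)=[CH:5][CH2:1][CH2:2]1`.

The forecaster's first thought was that the trifluoromethyl group would drain electron density from the molecule carrying O7 and lower its accepting orbital. The forecaster reasoned that the ethylthio group would raise the donor orbital of the molecule carrying sulfur. It expected the largest coefficient of that orbital on C2. It reasoned that nucleophilic C2 should attack electrophilic C1 and that C4 should close onto O7. The forecaster thought that sulfur would stabilise partial positive charge on C4. It argued that the trifluoromethyl group would stabilise the enolate-like negative charge on the other side. The forecaster concluded that C1-C2 should form well ahead of O7-C4. It expected a C1-C2 distance typical of a forming bond and a long O7-C4 distance. The forecaster judged that the push-pull pairing should bring the barrier below that of an unactivated case. It reasoned that the barrier should still be a real one because the heterodiene would have to reach the geometry needed for closure and sulfur would be only a moderate donor. The forecaster concluded that the transition state should be early because one bond would be nearly formed and the other barely begun.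

Now the drawing, read slowly. The step drawn here, read from left to right, is a hetero-Diels-Alder reaction of a heterodiene with an alkene. Partner A is `[CH2:1]=[CH:5][C:6](=[O:7])C(F)(F)F`, which bears C1, C5, C6 and O7, and partner B is `[CH2:2]=[CH:4]SCC`, which bears C2 and C4.

Two bonds form, C1-C2 and O7-C4, and a six-membered ring closes. C5-C6 rises to a double bond, while C1-C5, C6-O7 and C2-C4 drop to a single bond. In the product the ethylthio group stays on C4 and the trifluoromethyl group stays on C6. O7 now links those two ring carbons.

Next, the saddle point itself, one item at a time. The structure carries a single imaginary frequency of 406i cm-1. C1-C2 makes up 97% of the stretching of the two forming bonds in the imaginary mode, and O7-C4 makes up 3% of the stretching of the two forming bonds in the imaginary mode.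

Start with the carbon-carbon contact. The optimised saddle point has C1-C2 measuring 1.92 Å at the transition state, with C1-C2 measuring 1.54 Å at the product end of the path for comparison. The blind forecast of 2.05 Å for C1-C2 at the transition state proved 0.13 Å too long, which counts as a hit.

Then the carbon-oxygen contact, which comes out with O7-C4 measuring 2.79 Å, and for comparison O7-C4 measuring 1.43 Å at the product end of the path. The blind forecast of 2.75 Å for O7-C4 at the transition state proved 0.04 Å too short, which counts as a hit.

How far has each bond come? The bond orders are of Wiberg's kind, in the IAO basis and the charges are IAO charges, at B3LYP-D3(BJ)/def2-SVP. The forming pair shows C1-C2 with a bond order of 0.55 at the transition state and O7-C4 with a bond order of 0.10. C1-C2 has made 53% of its change in bond order, while O7-C4 has made 10% of its change in bond order. On average the two forming bonds stand at 32% of their change in bond order, and the structure has a synchronicity of 0.32 at the transition state. The bonds of the old skeleton stand at C5-C6 with a bond order of 1.29 at the transition state, C1-C5 with a bond order of 1.35 and C6-O7 with a bond order of 1.57, and the partner across the ring has C2-C4 with a bond order of 1.41. The blind forecast that the transition state would be early holds: the saddle point is early. Along the path the bonds change in one stage.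

Now the electrons. For the separate molecules the calculation places the HOMO of partner B at -5.8 eV at B3LYP-D3(BJ)/def2-SVP and the LUMO of partner A at -2.7 eV at B3LYP-D3(BJ)/def2-SVP. Of the two possible pairings, the gap from the HOMO of partner B to the LUMO of partner A at B3LYP-D3(BJ)/def2-SVP, 3.2 eV, is smaller than the gap from the HOMO of partner A to the LUMO of partner B at B3LYP-D3(BJ)/def2-SVP, 8.0 eV. At the saddle point, partner A has taken up 0.34 e of charge at the transition state, and partner B has given up 0.34 e of charge at the transition state.

Energies come last in these notes. The level is ωB97M-V/def2-TZVP//B3LYP-D3(BJ)/def2-SVP in the gas phase, the energies are given in electronic energy and a barrier is counted from the separated molecules, unless something else is named. Getting each molecule into its saddle geometry has a price, so note each one separately. Partner A comes with an electronic distortion energy of partner A of 15.5 kcal/mol at B3LYP-D3(BJ)/def2-SVP in the gas phase. Partner B comes with an electronic distortion energy of partner B of 10.3 kcal/mol at B3LYP-D3(BJ)/def2-SVP in the gas phase. Next comes an electronic interaction energy of -25.4 kcal/mol between the two distorted partners at the transition state at B3LYP-D3(BJ)/def2-SVP in the gas phase.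

For the overall balance of the step the calculation gives a reaction energy of -36.6 kcal/mol in electronic energy between the separate, relaxed molecules of the two sides at ωB97M-V/def2-TZVP//B3LYP-D3(BJ)/def2-SVP in the gas phase. The climb itself comes out as a barrier of 8.7 kcal/mol in electronic energy above the separated molecules at ωB97M-V/def2-TZVP//B3LYP-D3(BJ)/def2-SVP in the gas phase. The blind forecast of 14.0 kcal/mol for the barrier in electronic energy above the separated molecules at ωB97M-V/def2-TZVP//B3LYP-D3(BJ)/def2-SVP in the gas phase proved 5.3 kcal/mol too high.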